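Start with what sits on the reacting atoms. The azide `COC(=O)[N:3]=[N+:4]=[N-:1]` has three nitrogens in a row: N3 carries the ester group, its carbonyl carbon bonded straight to N3, while N4 in the middle bears the formal positive charge and N1 at the end the formal negative charge. In the alkene `CCC(=O)/[CH:9]=[CH:7]\C`, C9 carries the ketone group, with its carbonyl carbon bonded straight to C9 and an ethyl group on the far side of that carbonyl. C7 carries a methyl group, and each of the two alkene carbons keeps one hydrogen. The step is drawn as `COC(=O)[N:3]=[N+:4]=[N-:1].CCC(=O)/[CH:9]=[CH:7]\C>>CCC(=O)[C@@H:9]1[N:1]=[N:4][N:3](C(=O)OC)[C@@H:7]1C`.

The step drawn here, read from left to right, is a 1,3-dipolar cycloaddition of an azide to an alkene.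

Two bonds form, N3-C7 and N1-C9. The nitrogen with the ester group goes to the carbon with the methyl group, and the end nitrogen goes to the carbon with the ketone group. C7-C9 drops to a single bond, and so does N3-N4, while N4-N1 is drawn as a double bond on both sides of the arrow. The drawn product holds a ring of five atoms, with the ester group on a ring nitrogen and the ketone group and the methyl group on the two ring carbons.

Now to the calculation, which has to settle what the drawing leaves open. The charges are IAO charges and the bond orders are of Wiberg's kind, in the IAO basis. Unless something else is named, barriers are counted from the complex of the two partners and given in electronic energy, in the gas phase, at B3LYP-D3(BJ)/def2-SVP.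

The atoms to watch along the path are N3 with C7, and N1 with C9. 24% of the way along the stretch of the path in which the bonds change, the electronic energy at B3LYP-D3(BJ)/def2-SVP in the gas phase lies 17.4 kcal/mol above the complex of the two partners; N3-C7 measures 2.30 Å (bond order 0.15), N1-C9 measures 2.49 Å (0.12).

Where does the transition state lie? 45% of the stretch of the path in which the bonds change lies before the transition state. At that transition state the reacting atoms form a ring of five atoms, and the carbonyl group on C9 is s-cis, its oxygen on the same side of its bond to C9 as the double bond C7-C9.

How far have the bonds come by then? Judged by how far the bond changes have come at the transition state, 34% on average (under 40% early, over 60% late), the transition state is early; the per cent of the stretch says where it lies on the way, which is another measure.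

How high is the climb? The step has a barrier of 20.4 kcal/mol in electronic energy above the complex of the two partners at B3LYP-D3(BJ)/def2-SVP in the gas phase. Beside it stands a barrier of 23.8 kcal/mol in electronic energy above the complex of the two partners at ωB97M-V/def2-TZVP//B3LYP-D3(BJ)/def2-SVP in the gas phase.

And do N3-C7 and N1-C9 change together or one after the other? Along the path N3-C7 and N1-C9 change together.

Where along the stretch does each new bond reach the midpoint of its change? N3-C7 reaches half of its change at 57% of the stretch of the path in which the bonds change, and N1-C9 reaches half of its change at 58% of that stretch. The path has a single stage.

Look again at N3 with C7 and N1 with C9, at a point past the transition state. 97% of the way along the stretch of the path in which the bonds change, the electronic energy at B3LYP-D3(BJ)/def2-SVP in the gas phase lies 6.8 kcal/mol below the complex of the two partners; N3-C7 measures 1.59 Å (bond order 0.87), N1-C9 measures 1.61 Å (0.90). From the point at 97% of that stretch the energy has 8.1 kcal/mol yet to fall to the minimum at the product end of the path. The step comes out with a -14.9 kcal/mol reaction energy in electronic energy between the minima at the two ends of the path at B3LYP-D3(BJ)/def2-SVP in the gas phase.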